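I have one drawing in front of me: `CC(C)(c1cccc(C(F)(F)F)c1)[CH:5]=[O+:3][BH3-:4]>>CC(C)(c1cccc(C(F)(F)F)c1)[CH2:5][O:3][BH2:4]`. As drawn, from left to right, this step is a hydride shift from boron to carbon in the Lewis adduct of a borane and a carbonyl compound.

The forecaster thought of B4 as a Lewis acid sitting on O3. It reasoned that the boron would drain electron density from the carbonyl and leave C5 strongly electrophilic. It also reasoned that the formal negative charge on B4 would make the hydrogens on boron hydridic.

I stop and read the drawing for myself. O3 carries a formal positive charge and B4 a formal negative one. C5 is double-bonded to O3 and carries one hydrogen and a quaternary carbon. That carbon bears two methyl groups and an aryl ring, and the ring has a trifluoromethyl group in the meta position. H4 starts on B4 and ends on C5. The H4-C5 bond forms, the B4-H4 bond breaks, and C5-O3 drops to a single bond.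

Back to the forecast. The forecaster pictured H4 swinging across through a ring of B4, O3, C5 and H4. The forecaster judged that the groups around the reacting centre would matter only modestly. The quaternary carbon should raise the barrier slightly over that of a small carbonyl partner. The trifluoromethyl group should pull density through the arene and shave a small amount off the barrier. The forecaster concluded that the barrier should be low.

Then came the energy balance. The forecaster reasoned that the new carbon-hydrogen bond and a strengthened boron-oxygen bond would outweigh the lost boron-hydrogen bond and the lost pi bond. It expected a decidedly downhill step. It argued that such a step should have an early transition state. At that point B4-H4 should be moderately stretched. The forecaster expected H4-C5 to be still long and well above its final length. It also thought that neither distance should be extreme.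

I turn to the calculation now. What follows is free energy (low modes after Grimme, 1 atm) at B3LYP-D3(BJ)/def2-TZVP on geometries from B3LYP-D3(BJ)/def2-SVP in the gas phase wherever nothing else is named, with each barrier counted from the minimum at the reactant end of the path.

My first question is the height of the climb. For this step the calculation has a 13.9 kcal/mol barrier in free energy (low modes after Grimme, 1 atm) above the minimum at the reactant end of the path at B3LYP-D3(BJ)/def2-TZVP//B3LYP-D3(BJ)/def2-SVP in the gas phase. The blind forecast of 9.0 kcal/mol for the barrier in free energy (low modes after Grimme, 1 atm) above the minimum at the reactant end of the path at B3LYP-D3(BJ)/def2-TZVP//B3LYP-D3(BJ)/def2-SVP in the gas phase lies 4.9 kcal/mol under the calculated value.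

My second question is the energy balance. The two ends of the path are separated by a -32.7 kcal/mol reaction energy in free energy (low modes after Grimme, 1 atm) between the minima at the two ends of the path at B3LYP-D3(BJ)/def2-TZVP//B3LYP-D3(BJ)/def2-SVP in the gas phase.

I take the bond that breaks next. The starting structure has B4-H4 measuring 1.22 Å at the reactant end of the path. The optimised saddle point has B4-H4 measuring 1.24 Å at the transition state. The forecast of 1.38 Å for B4-H4 is 0.14 Å longer than the calculated value.

I move on to the bond that forms. The finished structure has H4-C5 measuring 1.10 Å at the product end of the path. The saddle point has H4-C5 measuring 2.09 Å at the transition state. The forecast of 1.48 Å for H4-C5 is 0.61 Å shorter than the calculated value.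

Lengths are done. I want the electrons now. The charges are IAO charges and the bond orders are of Wiberg's kind, in the IAO basis, at B3LYP-D3(BJ)/def2-SVP. The path runs in one stage.

I go atom by atom. Boron starts the path with a charge of -0.25 e on B4 at the reactant end of the path, and the saddle point has a charge of -0.20 e on B4 at the transition state. The migrating hydrogen starts with a charge of -0.02 e on H4 at the reactant end of the path, and the saddle point has a charge of -0.03 e on H4 at the transition state. The carbon starts with a charge of 0.28 e on C5 at the reactant end of the path, and the saddle point has a charge of 0.32 e on C5 at the transition state.

Now the bonds at the saddle point. The two bonds to the migrating hydrogen show a bond order of 0.06 for H4-C5 and a bond order of 0.88 for B4-H4. The two bonds to oxygen show a bond order of 1.52 for C5-O3 and a bond order of 0.54 for B4-O3.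

I put those orders on a scale from one end of the path to the other. H4-C5 has covered 4% of the way to its product bond order. B4-H4 has covered 9% of the way to its product bond order. The two forming and breaking bonds have made 7% of their change in bond order on average.

One question remains, the position of the saddle point along the path. The blind forecast that the transition state would be early holds: the transition state is early.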